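What can be read off the structures before anything is computed? The diene `FC(F)(F)[C:5]([CH:3]=[CH2:8])=[CH2:7]` has two methylene ends, C7 and C8, and C5, next to C7, bears the trifluoromethyl group. The partner `C/[N:1]=[CH:9]/C1OCCO1` has a methyl group on N1 and a 1,3-dioxolan-2-yl ring on C9. In the second member, `CC/[CH:9]=[N:1]/C`, an ethyl group stands on C9 in place of that ring, and nothing else differs. Drawn for the 1,3-dioxolan-2-yl member, the step is `FC(F)(F)[C:5]([CH:3]=[CH2:8])=[CH2:7].C/[N:1]=[CH:9]/C1OCCO1>>C[N:1]1[CH2:8][CH:3]=[C:5](C(F)(F)F)[CH2:7][C@@H:9]1C1OCCO1`. Two bonds form, C7-C9 and C8-N1, and a six-membered ring closes. C9-N1, C5-C7 and C3-C8 drop to single bonds, and C5-C3 rises to a double bond. The group that varies therefore sits directly on an atom that gains a bond.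

What should such a change do? The forecaster reasoned that the two oxygens of the ring would withdraw electrons and make C9 a better acceptor for C7. It expected the ethyl group to do the opposite as a weak donor. The forecaster judged that repulsion from the oxygen lone pairs would trim this advantage and remain the smaller term. It concluded that the 1,3-dioxolan-2-yl member would have the lower barrier.

The setting, unless another is named: electronic energy, ωB97M-V/def2-TZVP//B3LYP-D3(BJ)/def2-SVP, the gas phase, with a barrier measured from the separated molecules. The members are compared by their endo transition states, and the exo ones are left out. The blind forecast that the 1,3-dioxolan-2-yl member would have the lower barrier does not hold: the barrier in electronic energy above the separated molecules at ωB97M-V/def2-TZVP//B3LYP-D3(BJ)/def2-SVP in the gas phase for the 1,3-dioxolan-2-yl member, 23.6 kcal/mol, and that for the ethyl member, 24.6 kcal/mol, are about the same. Set side by side, the barrier in electronic energy above the separated molecules at ωB97M-V/def2-TZVP//B3LYP-D3(BJ)/def2-SVP in the gas phase of the ethyl member and that of the 1,3-dioxolan-2-yl member lie 1.0 kcal/mol apart, which counts as about the same.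

A barrier is one number, and it says nothing about the individual bonds. What has to be known next is what happens at the varied carbon itself. How long is the bond that C9 is making at the transition state? C7-C9 at the transition state of the ethyl member, 2.25 Å, is longer than that bond at the transition state of the 1,3-dioxolan-2-yl member, 2.17 Å. And the bond at the other end of the imine unit? C8-N1 at the transition state of the ethyl member, 2.03 Å, is shorter than that bond at the transition state of the 1,3-dioxolan-2-yl member, 2.14 Å.

Distances leave a further question open, and answering it needs a second measure. Bond orders are Wiberg bond orders in the IAO basis, at B3LYP-D3(BJ)/def2-SVP. How much of the change in bond order has been made? The mean share of their change in bond order that the two forming bonds have made at the transition state of the 1,3-dioxolan-2-yl member, 37%, and that at the transition state of the ethyl member, 39%, are about the same. Within the 1,3-dioxolan-2-yl member, C7-C9 and C8-N1 are about equally far along at the transition state of the 1,3-dioxolan-2-yl member. How evenly do the two bonds change in each member? The synchronicity at the transition state of the ethyl member, 0.90, is smaller than that at the transition state of the 1,3-dioxolan-2-yl member, 0.98. And where on the path does the saddle point stand? The transition state is early in both members.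

Where does the step end? The reaction energy in electronic energy between the separate, relaxed molecules of the two sides at ωB97M-V/def2-TZVP//B3LYP-D3(BJ)/def2-SVP in the gas phase for the ethyl member, -36.0 kcal/mol, is higher than that for the 1,3-dioxolan-2-yl member, -39.4 kcal/mol.

One check remains for a sceptic. What do the barriers look like at the level that supplied the geometries? The barrier in electronic energy above the separated molecules at B3LYP-D3(BJ)/def2-SVP in the gas phase for the ethyl member, 18.1 kcal/mol, is higher than that for the 1,3-dioxolan-2-yl member, 15.0 kcal/mol.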